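Start with the groups, read off the drawing: `[CH:7]#[N+:5][NH-:8].C1CC1[CH:6]=[CH2:9]>>C1CC1[C@@H:6]1[NH:8][N:5]=[CH:7][CH2:9]1`. Of the reacting atoms, C6 is the one carrying a group, a cyclopropyl group joined to it by a single bond; everything else on the reacting atoms is hydrogen. As drawn, from left to right, this step is a 1,3-dipolar cycloaddition of a nitrile imine to an alkene.

`[CH:7]#[N+:5][NH-:8]` is a chain of three heavy atoms, C7, N5, N8. C7 is the terminal carbon, with one hydrogen, triple-bonded to N5. N5 is the middle atom, with the formal plus charge and no hydrogen. N8 is the other end, with the formal minus charge and one hydrogen. Neither end has a substituent beyond that hydrogen.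

`[CH2:9]=[CH:6]C1CC1` is a three-membered carbon ring with a vinyl group on it. C6 is the inner alkene carbon, with one hydrogen and the cyclopropyl group. C9 is the methylene end, with two hydrogens. The carbons of the three-membered ring carry no labels, and none of their bonds is on the list of changes.

Two bonds form, each joining an end of one molecule to an alkene carbon of the other. C7-C9 links the carbon end of the nitrile imine to the methylene end. N8-C6 links its nitrogen end to the carbon holding the cyclopropyl group. C9-C6 drops to a single bond. C7-N5, triple as drawn on the left, is a double bond on the right.

New in the product `[CH:7]1=[N:5][NH:8][C@@H:6](C2CC2)[CH2:9]1` is the ring C6, N8, N5, C7, C9, with both formal charges gone. C6 is now a stereocentre bearing hydrogen and the cyclopropyl group, N8 bears its hydrogen, and C7 bears its hydrogen and the double bond to N5.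

Counted from the separated molecules; in this class two molecules meet at the saddle point; all at B3LYP-D3(BJ)/def2-SVP in the gas phase, the geometries and harmonic frequencies too. The energy that vibrations keep at absolute zero, the zero-point energy, differs between starting point and saddle point: that difference is added. In electronic energy 4.6 kcal/mol, with zero-point energy 5.9 kcal/mol: this reaction's correction comes to +1.3 kcal/mol. Four in five of 176 counted reactions of the class show a correction from +0.8 kcal/mol to +1.6 kcal/mol, median +1.4 kcal/mol. A margin of 0.6 kcal/mol around the electronic barrier plus 1.4 kcal/mol took in at least four in five of these reactions: keep it for a further reaction. Here: 6.0 kcal/mol by the sum, 5.9 kcal/mol by the calculation: 0.1 kcal/mol apart, inside the margin.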